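`C[C:3]#[N+:6][CH2-:2].CC[C:5]#[CH:9]>>CC[C:5]1=[CH:9][CH2:2][N:6]=[C:3]1C`

`C[C:3]#[N+:6][CH2-:2].Fc1ccc([C:5]#[CH:9])cc1>>C[C:3]1=[N:6][CH2:2][CH:9]=[C:5]1c1ccc(F)cc1`

The two reactions drawn here belong to one class: read from left to right, each is a 1,3-dipolar cycloaddition of a nitrile ylide to an alkyne.

Common to the ethyl member and the 4-fluorophenyl member is the nitrile ylide, drawn as a chain of C3, N6 and C2. C3 carries a methyl group and is triple-bonded to N6, which bears the formal positive charge, and C2 is a methylene end with the formal negative charge. Also common is the type of partner, a terminal alkyne in which C9 carries a hydrogen atom and C5 carries the substituent. In both members two bonds form, C3-C5 and C2-C9, and no bond is drawn as breaking. C5-C9 drops to a double bond. The carbon-nitrogen triple bond of the ylide is drawn as a double bond in the product, and the formal charges are gone. The one group changed is the substituent on C5: an ethyl group in the ethyl member, and in the 4-fluorophenyl member a 4-fluorophenyl group, with the fluorine on the ring position opposite the alkyne. This group stands directly on an atom that gains a bond. Each product is a five-membered ring with one nitrogen atom and two double bonds. Around this ring, C2 is the one saturated carbon, lying between N6 and C9, and C5 with its substituent stands next to C3 with its methyl group.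

All barriers here are electronic energies from one level, B3LYP-D3(BJ)/def2-SVP; the energies in both media rest on the geometries optimised in the gas phase; at 1.0 kcal/mol or less a gap counts as too close to call; either member's barrier starts from the separated molecules. The ethyl member's barrier stands at 6.4 kcal/mol and the 4-fluorophenyl member's at 4.5 kcal/mol in the gas phase; the gap is 1.9 kcal/mol, and the lower barrier is the 4-fluorophenyl member's. In a conductor-like polarizable continuum model of acetonitrile the barrier is 8.1 kcal/mol for the ethyl member and 6.1 kcal/mol for the 4-fluorophenyl member; between the two lies a gap of 2.0 kcal/mol, the 4-fluorophenyl member being the lower. The change from the gas phase to the conductor-like model of acetonitrile moves the ethyl member's barrier by +1.7 kcal/mol and the 4-fluorophenyl member's by +1.6 kcal/mol; with its sign, as the 4-fluorophenyl member's barrier less the ethyl member's, the gap reads -1.9 kcal/mol and then -2.0 kcal/mol: a move of 0.1 kcal/mol. For the 242 pairs counted in this class, which 245 reactions make up, a single barrier moves by a median of 1.8 kcal/mol, the gap of a pair by a median of 0.4 kcal/mol, signs left aside; eight of ten gaps stay within 0.8 kcal/mol; taken over the 167 pairs whose gap is called in the gas phase: the same order in the conductor-like model of acetonitrile in 154, the other order in none, too close to call in 13; this pair is among those counted. Where a further pair of the class comes in, the estimate of the gap in the conductor-like model of acetonitrile is the gap in the gas phase, to within 0.8 kcal/mol in eight cases of ten; a single barrier is another matter: its median move, 1.8 kcal/mol, is at least twice the gap's, 0.4 kcal/mol; none of these numbers says how accurate the continuum model is. For this pair the gap's move is 0.1 kcal/mol: within the 0.8 kcal/mol that covers eight cases of ten; the order of the two holds, with the 4-fluorophenyl member the lower in the gas phase as in the conductor-like model of acetonitrile.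

How often such an estimate holds was counted on some computed cases of the class; for further cases it may hold less often.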